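`CC[S@@:8](=O)[O:1][CH2:5][C:4]#[C:3]C1CCCC1`

The bonds of this step change inside a ring of five reacting atoms at the saddle point, S8, O1, C5, C4 and C3, and the step as drawn is `CC[S@@:8](=O)[O:1][CH2:5][C:4]#[C:3]C1CCCC1>>CC[S:8](=O)(=[O:1])[C:3](C1CCCC1)=[C:4]=[CH2:5]`. As drawn, from left to right, this step is a [2,3] rearrangement of a propargyl sulfinate to an allenyl sulfone.

What has to be known before any number can mean anything? The structures come to begin with. In the reactant, S8 carries an ethyl group and a doubly bound oxygen, and it holds O1 by a single bond. O1 is bonded to the methylene carbon C5, C5 is joined to C4, and C4 is joined by a triple bond to C3, which bears the cyclopentyl ring. In the product, S8 is bonded to C3 and the chain of C3, C4 and C5 has two double bonds. So C3-S8 forms and C5-O1 breaks. O1-S8 rises to a double bond, and so does C4-C5. C3-C4, triple in the reactant, is double in the product.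

How high does the saddle point stand above the reactant, and how far does that number differ from level to level? Any answer needs a stated level. The saddle point and the minima on both sides were optimised at B3LYP-D3(BJ)/def2-SVP, the geometry's own level, and every other level named here is a single point on those geometries. Unless something else is named, an energy here is an electronic energy at B3LYP-D3(BJ)/def2-SVP in the gas phase and a barrier is counted from the reactant at its lowest located minimum. The calculation finds a barrier of 32.7 kcal/mol at B3LYP-D3(BJ)/def2-SVP in the gas phase, in electronic energy, above the reactant at its lowest located minimum.

What does another level make of this saddle point? On the same geometries, the next level yields a barrier of 38.5 kcal/mol at M06-2X/6-31G(d)//B3LYP-D3(BJ)/def2-SVP in the gas phase, in electronic energy, above the reactant at its lowest located minimum. The two remaining levels share a name and differ in basis set. The first of them gives a barrier of 38.3 kcal/mol at ωB97X-D/def2-SVP//B3LYP-D3(BJ)/def2-SVP in the gas phase, in electronic energy, above the reactant at its lowest located minimum. The second gives a barrier of 31.8 kcal/mol at ωB97X-D/def2-TZVP//B3LYP-D3(BJ)/def2-SVP in the gas phase, in electronic energy, above the reactant at its lowest located minimum.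

And the two ends of the path, how do they stand against each other? The geometry's own level brings a reaction energy of -0.1 kcal/mol at B3LYP-D3(BJ)/def2-SVP in the gas phase, in electronic energy, between the reactant and the product, each at its lowest located minimum. Next comes a reaction energy of -0.6 kcal/mol at M06-2X/6-31G(d)//B3LYP-D3(BJ)/def2-SVP in the gas phase, in electronic energy, between the reactant and the product, each at its lowest located minimum. Then comes a reaction energy of -0.9 kcal/mol at ωB97X-D/def2-SVP//B3LYP-D3(BJ)/def2-SVP in the gas phase, in electronic energy, between the reactant and the product, each at its lowest located minimum. On the same geometries, the remaining level shows a reaction energy of -14.2 kcal/mol at ωB97X-D/def2-TZVP//B3LYP-D3(BJ)/def2-SVP in the gas phase, in electronic energy, between the reactant and the product, each at its lowest located minimum.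

A sceptic still wants each barrier set against the geometry's own level, in the same order. Taking the levels in turn, in electronic energy in the gas phase, the change from B3LYP-D3(BJ)/def2-SVP to M06-2X/6-31G(d)//B3LYP-D3(BJ)/def2-SVP raises the barrier, counted from the reactant at its lowest located minimum, by 5.8 kcal/mol. Next, in electronic energy in the gas phase, the change from B3LYP-D3(BJ)/def2-SVP to ωB97X-D/def2-SVP//B3LYP-D3(BJ)/def2-SVP raises the barrier, counted from the reactant at its lowest located minimum, by 5.6 kcal/mol. Finally, in electronic energy in the gas phase, the change from B3LYP-D3(BJ)/def2-SVP to ωB97X-D/def2-TZVP//B3LYP-D3(BJ)/def2-SVP moves the barrier, counted from the reactant at its lowest located minimum, by 0.9 kcal/mol: the two values count as about the same.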